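`C[N:3]1[C:2](=O)[CH2:9][CH:7]1N`

C7-C9, N3-C2, C9-C2 and C7-N3 are the bonds at issue in the step `C[N:3]1[C:2](=O)[CH2:9][CH:7]1N>>C/[N:3]=[CH:7]/N.O=[C:2]=[CH2:9]`. By its class are meant the steps of two public data sets, computed anew, that share its pattern of bonds formed, broken and changed in order between the same elements. The reactant `C[N:3]1[C:2](=O)[CH2:9][CH:7]1N` is a beta-lactam, a cyclic amide with a four-membered ring. Going round that ring, N3 is bonded to C2, C2 to C9, C9 to C7, and C7 back to N3. N3 is the amide nitrogen and bears a methyl group outside the ring. C2 is the carbonyl carbon and bears the oxygen. C9 is a methylene group that links C2 to C7. C7 bears one hydrogen and an amino group; with four different substituents it is a stereocentre, and the structure as drawn specifies no configuration at it. The reactant carries no formal charge, and neither do the products. The step is a fragmentation in which one molecule gives two. The two ring bonds that break, C7-C9 and N3-C2, lie opposite each other in the ring, and no bond forms between atoms that were previously unbonded. The remaining two ring bonds stay intact: C9-C2 rises to a double bond, and C7-N3 rises to a double bond. At the saddle point, the reacting atoms form a ring of four atoms. One product is the amidine `C/[N:3]=[CH:7]/N`, whose new double bond joins N3 to C7, drawn with the methyl group and the amino group on opposite sides. The other is ketene, `[CH2:9]=[C:2]=O`, whose new double bond joins C9 to C2, the carbon that still bears the oxygen. On geometries from B3LYP-D3(BJ)/def2-SVP throughout: electronic energies in the gas phase, with barriers from the minimum at the reactant end of the path. At B3LYP/def2-SVP this step's barrier is 51.1 kcal/mol, at B3LYP-D3(BJ)/def2-SVP 50.5 kcal/mol: a move by -0.6 kcal/mol. In its class, 85 steps computed alike, the same change comes to -0.5 kcal/mol in the median and to between -0.8 kcal/mol and +0.1 kcal/mol in eight of ten: this step lies inside that span. A small median move, -0.5 kcal/mol: what counts on a next step of this class computed alike is the allowance, 0.6 kcal/mol around the barrier at B3LYP/def2-SVP with the median added: it held in eight of ten or more of these steps. This step's own sum, 50.6 kcal/mol, misses its barrier at B3LYP-D3(BJ)/def2-SVP by 0.1 kcal/mol: within the allowance; taken as it is, the barrier at B3LYP/def2-SVP misses that at B3LYP-D3(BJ)/def2-SVP by 0.6 kcal/mol; this step is itself among the 85 steps counted.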